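`C/[N:4]=[CH:1]/[CH:6]=[CH:5]\[O:7][C:9](=O)c1cccnc1>>C[N:4](/[CH:1]=[CH:6]\[CH:5]=[O:7])[C:9](=O)c1cccnc1`

`C[Si](C)(C)C[C:9](=O)[O:7]/[CH:5]=[CH:6]\[CH:1]=[N:4]\C>>C[Si](C)(C)C[C:9](=O)[N:4](C)/[CH:1]=[CH:6]\[CH:5]=[O:7]`

Each of the two reactions drawn here, read from left to right, is a 1,5-shift of an acyl group from oxygen to nitrogen.

The one change between the two structures is the group on C9. The 3-pyridyl member carries a pyridine ring there, bonded through a ring carbon with one further ring carbon between it and the ring nitrogen; the (trimethylsilyl)methyl member carries a methylene whose silicon atom bears three methyl groups. This group stands directly on C9, an atom that gains one bond and loses another in the shift. Apart from that group, the two reactants are drawn alike. Each is an enol ester of an imine: C9 is a carbonyl carbon bonded to O7, and a chain runs from O7 through C5, C6 and C1 to N4, which carries a methyl group. In both reactions N4-C9 forms and O7-C9 breaks. Along the chain, N4-C1 drops to a single bond, C1-C6 rises to a double bond, C6-C5 drops to a single bond and C5-O7 rises to a double bond. Each product is an amide in which N4 bears the acyl group, the methyl group and C1, and C5 with O7 forms an aldehyde group.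

Both kinds of energy rest on the geometries computed at B3LYP-D3(BJ)/def2-SVP, and the harmonic frequencies are computed there too; for either member a barrier is the height above the reactant at its lowest located minimum; at 1.0 kcal/mol or less a gap counts as too close to call; the barriers are told at B3LYP-D3(BJ)/def2-SVP, in the gas phase, all of them; for the free energies every molecule counts as an ideal gas at 1 atm and 298.15 K.

In electronic energy, the 3-pyridyl member has a barrier of 12.5 kcal/mol and the (trimethylsilyl)methyl member one of 13.7 kcal/mol: the two lie 1.2 kcal/mol apart, and the 3-pyridyl member has the lower barrier.

In free energy the barrier is 14.2 kcal/mol for the 3-pyridyl member and 15.9 kcal/mol for the (trimethylsilyl)methyl member; the 3-pyridyl member's is the lower by 1.7 kcal/mol.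

Going from electronic energy to free energy, the barrier of the 3-pyridyl member moves by +1.7 kcal/mol, that of the (trimethylsilyl)methyl member by +2.2 kcal/mol: the gap (the (trimethylsilyl)methyl member's barrier less the 3-pyridyl member's) goes from +1.2 kcal/mol to +1.7 kcal/mol and so moves by 0.5 kcal/mol.

Across 171 counted pairs of 150 reactions in this class, the same change of the kind of energy moves a barrier by 2.2 kcal/mol in the median and a pair's gap by 0.4 kcal/mol, sizes without sign; eight of ten gaps move by 1.0 kcal/mol or less; among the 104 pairs with a called gap in electronic energy the order is the same in free energy for 93, the other way round for none and too close to call for 11; this pair is among those counted.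

If a further pair of this class is in question, carry the gap over from electronic energy to free energy unchanged and allow 1.0 kcal/mol, which covers eight cases of ten; the barriers themselves move at least twice as far: 2.2 kcal/mol in the median against 0.4 kcal/mol; the 1.0 kcal/mol comes from the spread of the gaps' moves and holds nothing of the error of the harmonic treatment.

Worked on this pair: a move of 0.5 kcal/mol, within the 1.0 kcal/mol that eight of ten keep; and the order stands: the lower barrier is the 3-pyridyl member's in electronic energy and in free energy.

How often such an estimate holds was counted on some computed cases of the class; for further cases it may hold less often.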